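On seeing the structures, the forecaster thought the alkyne would be an unactivated one. The drawing, with its labels, is this: `c1ccc([N+:9](=[CH2:5])[O-:1])cc1.c1coc(C[C:4]#[CH:8])n1>>c1ccc([N:9]2[CH2:5][C:4](Cc3ncco3)=[CH:8][O:1]2)cc1`. The step drawn here, read from left to right, is a 1,3-dipolar cycloaddition of a nitrone to an alkyne. Partner A is `[CH2:5]=[N+:9]([O-:1])c1ccccc1`, which bears O1, C5 and N9, and partner B is `[CH:8]#[C:4]Cc1ncco1`, which bears C4 and C8. Read as a synthetic chemist reads a scheme, the drawing is simple enough. The product ring has five atoms: O1, N9, C5, C4 and C8. C5-C4 forms and O1-C8 forms, C5-N9 drops to a single bond, and C4-C8, a triple bond in partner B, ends as the double bond of the ring. The phenyl group stays on N9, and the methylene group carrying the oxazole ring stays on C4.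

The forecaster reasoned that a saturated spacer would keep the oxazole ring from helping the alkyne. It expected the phenyl group on N9 to steady the dipole by conjugation and to push the barrier up somewhat. The forecaster assumed that the loss of entropy on joining two molecules would add to the free-energy barrier. Turning to the forming bonds, one would expect them to differ. The forecaster reasoned that C5-C4 should be the more advanced bond since it took C4, probably mistakenly, for the more electron-rich alkyne carbon, which in a terminal alkyl alkyne is usually the end carbon, here C8. It expected O1-C8 to trail, with the oxygen end of the dipole the more electronegative one. The forecaster pictured both forming bonds still stretched beyond their final lengths and the alkyne only slightly bent. It concluded that the transition state would be early.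

Now to the calculation, starting with the shape of the route. The path has a single stage. At the saddle point, where the reacting atoms form a ring of five, the optimised structure has C5-C4 at 2.18 Å at the transition state. The forecast of 2.15 Å for C5-C4 was 0.03 Å too short, which counts as a hit. The oxygen side of the ring has O1-C8 at 2.16 Å. The forecast of 2.30 Å for O1-C8 was 0.14 Å too long, which counts as a hit. For scale, the finished ring has C5-C4 at 1.51 Å at the product end of the path and O1-C8 at 1.36 Å.

How far have the bonds come by then? By bond order is meant the Wiberg bond order in the IAO basis, by charge the IAO charge, at B3LYP-D3(BJ)/def2-SVP. The new links carry a C5-C4 bond order of 0.34 at the transition state and an O1-C8 bond order of 0.30. The old framework at that point carries a C5-N9 bond order of 1.37, a C4-C8 bond order of 2.50 and an N9-O1 bond order of 1.23. C5-C4 stands at 33% of its change in bond order, and O1-C8 stands at 27% of its change in bond order. On average the two forming bonds stand at 30% of their change in bond order. The blind forecast that the transition state would be early holds: this is an early transition state.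

What remains is the cost of getting there. For the energies, energies are given in free energy (low modes after Grimme, 1 atm) at ωB97M-V/def2-TZVP//B3LYP-D3(BJ)/def2-SVP in the gas phase and a barrier is counted from the separated molecules, unless something else is named. The electronic distortion energy of partner A at B3LYP-D3(BJ)/def2-SVP in the gas phase, 10.2 kcal/mol, and that of partner B, 9.9 kcal/mol, are about the same. Once the two are brought into that geometry, they meet with an electronic interaction energy of -17.8 kcal/mol between the two distorted partners at the transition state at B3LYP-D3(BJ)/def2-SVP in the gas phase. On the orbital side, the gap from the HOMO of partner A to the LUMO of partner B at B3LYP-D3(BJ)/def2-SVP, 5.8 eV, is larger than the gap from the HOMO of partner B to the LUMO of partner A at B3LYP-D3(BJ)/def2-SVP, 5.3 eV. Across the whole step, the calculation has a reaction energy that comes to -36.4 kcal/mol in free energy (low modes after Grimme, 1 atm) between the separate, relaxed molecules of the two sides at ωB97M-V/def2-TZVP//B3LYP-D3(BJ)/def2-SVP in the gas phase.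

That leaves the question a chemist planning this step asks: how high is the climb? One figure is a barrier that comes to 2.4 kcal/mol in electronic energy above the separated molecules at B3LYP-D3(BJ)/def2-SVP in the gas phase. The figure for the free energy is a barrier that comes to 23.7 kcal/mol in free energy (low modes after Grimme, 1 atm) above the separated molecules at ωB97M-V/def2-TZVP//B3LYP-D3(BJ)/def2-SVP in the gas phase. The blind forecast of 22.0 kcal/mol for the barrier in free energy (low modes after Grimme, 1 atm) above the separated molecules at ωB97M-V/def2-TZVP//B3LYP-D3(BJ)/def2-SVP in the gas phase was 1.7 kcal/mol too low, which counts as a hit.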